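Which bonds change in the step `C[C@@H]1[C@@H]([N+](=O)[O-])[C@@H:3]2[N:9]=[N:1][C@@:4]1(C)[N:6]=[N:2]2>>C[C@@H]1[C@@H]([N+](=O)[O-])[CH:3]=[N:9][N:1]=[C:4]1C.[N:2]#[N:6]`, what barrier does the calculation give for it, and where does that barrier stand in its class?

As drawn, from left to right, this step is a retro-Diels-Alder loss of dinitrogen from the bicyclic adduct of an azine and an alkene.

C3 is a bridgehead carbon that bears one hydrogen and stands next to the ring carbon carrying the nitro group. C4, the other bridgehead, bears a methyl group and stands next to the ring carbon carrying another methyl group. Three two-atom bridges join C3 to C4: the N9-N1 double bond, the N6-N2 double bond, and the two carbons just named. Any two of these bridges close a six-membered ring with the bridgeheads. Two bonds break, C4-N6 and N2-C3, and N6-N2 rises to a triple bond in the departing dinitrogen. In the six-membered ring that remains, C3-N9 rises to a double bond at the carbon with the hydrogen, C4-N1 rises to a double bond at the carbon with the methyl group, and N9-N1 drops to a single bond.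

Electronic energies in the gas phase, barriers from the reactant at its lowest located minimum; both levels on geometries from B3LYP-D3(BJ)/def2-SVP.

+0.2 kcal/mol: by so much this step's barrier moves from B3LYP/def2-SVP, 8.4 kcal/mol, to B3LYP-D3(BJ)/def2-SVP, 8.6 kcal/mol.

Among the 376 steps of its class computed alike the median move is +0.3 kcal/mol; between +0.1 kcal/mol and +0.6 kcal/mol lie eight of ten: this step lies inside that span.

Between B3LYP/def2-SVP and B3LYP-D3(BJ)/def2-SVP the class's median move is small, +0.3 kcal/mol: on a next step of this class computed alike it is the allowance that counts: 0.3 kcal/mol around the barrier at B3LYP/def2-SVP with the median added, as in eight of ten or more of these steps.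

Left as it stands, this step's 8.4 kcal/mol at B3LYP/def2-SVP lies 0.2 kcal/mol from its barrier at B3LYP-D3(BJ)/def2-SVP; adding the median gives 8.7 kcal/mol and leaves 0.1 kcal/mol: within the allowance.

This step belongs to the 376 steps counted.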